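`FC(F)(F)[C:6]([CH:8]=[CH2:2])=[CH2:7].Clc1ccccc1[CH:9]=[O:4]`

Six atoms make up the ring in which the bonds change at the saddle point: C2, C8, C6, C7, O4 and C9. What has to be known before any energy is where these atoms sit in the molecules, and the drawn reaction tells that: `FC(F)(F)[C:6]([CH:8]=[CH2:2])=[CH2:7].Clc1ccccc1[CH:9]=[O:4]>>FC(F)(F)[C:6]1=[CH:8][CH2:2][C@@H:9](c2ccccc2Cl)[O:4][CH2:7]1`. As drawn, from left to right, this step is a hetero-Diels-Alder reaction of a diene with a heterodienophile. The diene `[CH2:2]=[CH:8][C:6](=[CH2:7])C(F)(F)F` carries the trifluoromethyl group on C6, and its two ends are C2 and C7. The carbonyl group of `[O:4]=[CH:9]c1ccccc1Cl` supplies C9 and O4, and C9 bears the chlorinated benzene ring. C2-C9 forms and C7-O4 forms, so two new bonds close the ring of `FC(F)(F)[C:6]1=[CH:8][CH2:2][C@@H:9](c2ccccc2Cl)[O:4][CH2:7]1`. C9-O4 drops to a single bond, C2-C8 drops to a single bond and C6-C7 drops to a single bond, while C8-C6 rises to a double bond. The transition state is endo.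

A drawing carries no barrier, and a computed barrier belongs to a level. Which level found the geometry? The saddle point and the minima on both sides were optimised at B3LYP-D3(BJ)/def2-SVP, and every other level is a single point on those geometries. The level is B3LYP-D3(BJ)/def2-SVP in the gas phase, the energies are given in electronic energy and a barrier is counted from the separated molecules, unless something else is named. Two things stay open. How far does the barrier differ when the level changes on these same structures? And what are the values themselves?

Is the barrier tied to the basis set of the geometry's own level? The next two levels carry another basis set, and one of them also leaves out the dispersion term. In electronic energy in the gas phase, the change from B3LYP-D3(BJ)/def2-SVP to B3LYP/6-31G(d)//B3LYP-D3(BJ)/def2-SVP raises the barrier, counted from the separated molecules, by 10.5 kcal/mol. For the level that keeps the dispersion term, in electronic energy in the gas phase, the change from B3LYP-D3(BJ)/def2-SVP to B3LYP-D3(BJ)/6-31G(d)//B3LYP-D3(BJ)/def2-SVP moves the barrier, counted from the separated molecules, by 0.3 kcal/mol: the two values count as about the same.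

And what of the functional? Two further levels bring other functionals, so that question needs two answers. In electronic energy in the gas phase, the change from B3LYP-D3(BJ)/def2-SVP to PBE0-D3(BJ)/def2-TZVP//B3LYP-D3(BJ)/def2-SVP raises the barrier, counted from the separated molecules, by 1.4 kcal/mol. Then, with the basis set of the geometry's own level, in electronic energy in the gas phase, the change from B3LYP-D3(BJ)/def2-SVP to ωB97X-D/def2-SVP//B3LYP-D3(BJ)/def2-SVP raises the barrier, counted from the separated molecules, by 3.6 kcal/mol.

A shift is a difference between two numbers, and a careful reader asks for the numbers. What are the barriers themselves? Level after level on the same structures (the saddle point and the minima on both sides, from B3LYP-D3(BJ)/def2-SVP), the barrier in electronic energy above the separated molecules in the gas phase reads 14.9 kcal/mol at B3LYP-D3(BJ)/def2-SVP, 25.4 kcal/mol at B3LYP/6-31G(d), 14.6 kcal/mol at B3LYP-D3(BJ)/6-31G(d), 16.3 kcal/mol at PBE0-D3(BJ)/def2-TZVP and 18.5 kcal/mol at ωB97X-D/def2-SVP.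

The barrier covers the way up to the saddle point. What separates the two ends of the step, the two starting molecules and the ring? The reference for this question is a -27.7 kcal/mol reaction energy at B3LYP-D3(BJ)/def2-SVP in the gas phase, in electronic energy, between the separate, relaxed molecules of the two sides. The first single point on the same minima yields a -20.1 kcal/mol reaction energy at B3LYP/6-31G(d)//B3LYP-D3(BJ)/def2-SVP in the gas phase, in electronic energy, between the separate, relaxed molecules of the two sides. With the dispersion term in place, the calculation has a -26.8 kcal/mol reaction energy at B3LYP-D3(BJ)/6-31G(d)//B3LYP-D3(BJ)/def2-SVP in the gas phase, in electronic energy, between the separate, relaxed molecules of the two sides. The next functional brings a -31.6 kcal/mol reaction energy at PBE0-D3(BJ)/def2-TZVP//B3LYP-D3(BJ)/def2-SVP in the gas phase, in electronic energy, between the separate, relaxed molecules of the two sides. The remaining level gives a -33.7 kcal/mol reaction energy at ωB97X-D/def2-SVP//B3LYP-D3(BJ)/def2-SVP in the gas phase, in electronic energy, between the separate, relaxed molecules of the two sides.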